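`c1cc([C:9]2=[CH:1][C@@H:8]3CC[C@H:7]2[C:2]3=[O:4])ccn1`

Which bonds have to be made and broken among C1, C2, C7, C8 and C9 in this reaction: `c1cc([C:9]2=[CH:1][C@@H:8]3CC[C@H:7]2[C:2]3=[O:4])ccn1>>[O+:4]#[C-:2].c1cc([C:9]2=[CH:7]CC[CH:8]=[CH:1]2)ccn1`? As drawn, from left to right, this step is a cheletropic loss of carbon monoxide from a cyclic ketone to a diene. What is the molecule on the left? It is a bicyclic ketone: a six-membered ring of C9, C1, C8, C7 and two methylene carbons, with the carbonyl carbon C2 bridging C7 and C8. C9 bears a pyridine ring, attached at the carbon para to its nitrogen, and carries no hydrogen, while C1, C7 and C8 carry one hydrogen each. What has to go? C8-C2 breaks and C7-C2 breaks, and these are the two bonds that hold C2 to the ring. Within the ring, C8-C1 rises to a double bond, C9-C7 rises to a double bond, and C1-C9 drops to a single bond. What stands on the right? There are two molecules: the diene, a six-membered ring, and carbon monoxide, in which C2-O4 is drawn as a triple bond, with a formal plus charge on O4 and a formal minus charge on C2. Each barrier stands above the reactant at its lowest located minimum; the geometries are those optimised in the gas phase, and a solvent model enters by single-point energies on them; all barriers rest on electronic energies from B3LYP-D3(BJ)/def2-SVP. For this step the calculation gives a barrier of 36.3 kcal/mol in a conductor-like polarizable continuum model of acetonitrile and of 37.4 kcal/mol in the SMD (solvation model based on density) continuum model of acetonitrile, and the shift is +1.1 kcal/mol. Taking the 453 counted steps of the class together, this change of model moves the barrier by +1.3 kcal/mol in the median; +1.0 kcal/mol to +2.1 kcal/mol covers eight of ten steps; this step is one of the counted; it lies within that span. For a further step that belongs to this class, add 1.3 kcal/mol to its barrier in the conductor-like model of acetonitrile to estimate the one in the SMD model of acetonitrile, plus or minus 0.8 kcal/mol, the span's greatest distance from the median; such a margin leaves each model's own error aside; more than half of the median shift is margin here (0.8 kcal/mol of 1.3 kcal/mol): the direction carries to a further step, the size much less so. This step's barrier by the rule is 36.3 kcal/mol plus 1.3 kcal/mol, which is 37.6 kcal/mol, while the SMD model of acetonitrile gives 37.4 kcal/mol; the gap, 0.2 kcal/mol, lies inside the margin; had nothing been added, 1.1 kcal/mol would lie between the two.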